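Which bonds have to be made and broken in `C[CH2:4][OH:7].C[C@@H](OC(F)(F)F)[CH:9]=[O:8]>>C[CH:4]=[O:7].C[C@@H](OC(F)(F)F)[CH2:9][OH:8]`?

H4-C9 and H7-O8 have to be made, and H4-C4 and O7-H7 have to be broken. As drawn, from left to right, this step is an uncatalysed transfer of two hydrogens from an alcohol to a carbonyl group. The alcohol on the left is ethanol, `C[CH2:4][OH:7]`: C4 carries a methyl group, O7 and two hydrogens, one of them H4, and H7 sits on O7. The carbonyl compound is the aldehyde `C[C@H]([CH:9]=[O:8])OC(F)(F)F`. Its C9 is double-bonded to O8 and carries one hydrogen of its own. C9 is also joined to a stereocentre that bears a methyl group, a hydrogen and a trifluoromethoxy group, linked through that group's oxygen. H4 passes from C4 to C9, and H7 passes from O7 to O8. C4-O7 rises to a double bond, and ethanol becomes acetaldehyde, `C[CH:4]=[O:7]`. C9-O8 drops to a single bond, and the aldehyde becomes the alcohol `C[C@H]([CH2:9][OH:8])OC(F)(F)F`, in which C9 bears the former H4 beside its own hydrogen and O8 bears the former H7.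

Barriers are heights above the separated molecules; the structures are the gas-phase ones throughout, and a solvent model is laid on them in single-point calculations; one level serves throughout, B3LYP-D3(BJ)/def2-SVP, and the energies are electronic. This step has a barrier of 15.9 kcal/mol in the gas phase and one of 18.3 kcal/mol in a conductor-like polarizable continuum model of acetonitrile, a shift of +2.4 kcal/mol with the change of medium. Looking at all 249 counted steps of this class, the shift of the barrier has +2.4 kcal/mol as its median and +1.7 kcal/mol to +3.0 kcal/mol as the span of eight in ten; this step, itself counted, lies within that span. Where a further step of this class comes in, the barrier in the conductor-like model of acetonitrile is estimated as the one in the gas phase plus 2.4 kcal/mol, in most cases within 0.7 kcal/mol, the span's greatest distance from the median; the margin takes up the spread of the shift: how near a continuum model comes to a real solvent is another matter. Put to this step, the rule gives 15.9 kcal/mol plus 2.4 kcal/mol, or 18.3 kcal/mol: to the tenth the barrier computed in the conductor-like model of acetonitrile; without the 2.4 kcal/mol of the rule the gap is 2.4 kcal/mol.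

How often such an estimate holds was counted on some computed cases of the class; for further cases it may hold less often.

With the geometries unchanged, a better level, ωB97M-V/def2-TZVP, gives this step a gas-phase barrier of 24.9 kcal/mol.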